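At the reactant end of the path I have two partners in hand, with no bond yet between them. The smaller one is `[CH:9]#[N+:1][NH-:3]`: C9 carries one hydrogen and is drawn with a triple bond to N1, N1 bears the formal plus charge, and N3 bears the formal minus charge and one hydrogen. The other is `COc1cccc([C:4]#[CH:2])c1`, a benzene ring with a methoxy group and, meta to it, an alkyne. C4 is the alkyne carbon attached to the ring, and C2 is the terminal carbon with its hydrogen.

The reaction as drawn is `[CH:9]#[N+:1][NH-:3].COc1cccc([C:4]#[CH:2])c1>>COc1cccc(-[c:4]2[nH:3][n:1][cH:9][cH:2]2)c1`.

As drawn, from left to right, this step is a 1,3-dipolar cycloaddition of a nitrile imine to an alkyne.

Reading the drawing atom by atom, two bonds form: C9-C2 and N3-C4. The nitrogen end of the small partner goes to the alkyne carbon that holds the aryl group, and its carbon end goes to the terminal alkyne carbon. The product has a five-membered ring with two nitrogens and three carbons. Going round that ring, C4 is bonded to N3, N3 to N1, N1 to C9, C9 to C2, and C2 back to C4. C9-N1 and C2-C4 are both drawn triple on the left, and on the right both are ring bonds. The methoxy group and the benzene ring stay as they were, still attached through C4.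

To keep the figures straight, energies are given in electronic energy at B3LYP-D3(BJ)/def2-SVP in the gas phase and a barrier is counted from the complex of the two partners, unless something else is named. The bond orders are of Wiberg's kind, in the IAO basis.

Where does the transition state lie? The transition state comes at 19% of the stretch of the path in which the bonds change.

Now look at the pair C9 and C2 and the pair N3 and C4 at that point. Once 19% of the stretch of the path in which the bonds change lies behind, the electronic energy at B3LYP-D3(BJ)/def2-SVP in the gas phase has come to 13.0 kcal/mol above the complex of the two partners; C9-C2 measures 2.31 Å (bond order 0.24), N3-C4 measures 2.50 Å (0.17).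

How high is the barrier? The calculation arrives at a 13.0 kcal/mol barrier at B3LYP-D3(BJ)/def2-SVP in the gas phase, in electronic energy, above the complex of the two partners. Beside it stands a 14.3 kcal/mol barrier at ωB97M-V/def2-TZVP//B3LYP-D3(BJ)/def2-SVP in the gas phase, in electronic energy, above the complex of the two partners.

Is this transition state early or late? Early or late is judged here by the bond orders: on average the two forming bonds have come 15% of their way at the transition state (early under 40%, late over 60%), which makes it early; the place on the way, in per cent of the stretch, is a second measure.

The path has a single stage.

Now look once more at C9-C2 and N3-C4, the two bonds that close the ring. Once 98% of the stretch of the path in which the bonds change lies behind, the electronic energy at B3LYP-D3(BJ)/def2-SVP in the gas phase has come to 89.4 kcal/mol below the complex of the two partners; C9-C2 measures 1.44 Å (bond order 1.29), N3-C4 measures 1.47 Å (1.15).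

The path goes on beyond the point at 98% of that stretch: the energy there is still 13.3 kcal/mol above the minimum at the product end of the path. The step as a whole has a -102.7 kcal/mol reaction energy at B3LYP-D3(BJ)/def2-SVP in the gas phase, in electronic energy, between the minima at the two ends of the path.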